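Before any barrier is quoted, look at what is drawn. The diene `FC(F)(F)/[CH:4]=[CH:2]/[CH:9]=[CH2:3]` carries a trifluoromethyl group on C4, while its other terminus, C3, is a plain methylene end. The alkene `CO/[CH:5]=[CH:6]/[N+](=O)[O-]` bears a methoxy group on C5 and a nitro group on C6. Two bonds form, C3-C5 and C4-C6, so the methylene end meets the methoxy carbon, and the two carbons with the trifluoromethyl and nitro groups become neighbours in the six-membered ring of `CO[C@H:5]1[CH2:3][CH:9]=[CH:2][C@@H:4](C(F)(F)F)[C@@H:6]1[N+](=O)[O-]`. C3-C9, C2-C4 and C5-C6 each drop to a single bond, and C9-C2 rises to a double bond. At the saddle point the reacting atoms form a ring of six, in the exo arrangement.

How high is the barrier? That question has to be sharpened: in which kind of energy, and counted from where? A convention comes first: barriers are counted from the separated molecules; unless something else is named they are given in electronic energy, in the gas phase, at ωB97M-V/def2-TZVP//B3LYP-D3(BJ)/def2-SVP. Under it the calculation finds a barrier in electronic energy above the separated molecules at ωB97M-V/def2-TZVP//B3LYP-D3(BJ)/def2-SVP in the gas phase that comes to 25.0 kcal/mol.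

What does the vibrational ground state add? Here going from electronic energy to electronic energy with zero-point energy at B3LYP-D3(BJ)/def2-SVP in the gas phase raises the barrier, counted from the separated molecules, by 1.4 kcal/mol. Next comes the enthalpy. The enthalpy of activation is the heat content of the transition state minus that of the starting point, thermal contributions included. For this step, going from electronic energy to enthalpy at B3LYP-D3(BJ)/def2-SVP in the gas phase moves the barrier, counted from the separated molecules, by 0.7 kcal/mol, which counts as about the same.

What happens on passing to free energy? In the harmonic treatment, going from electronic energy to free energy (harmonic, 1 atm) at B3LYP-D3(BJ)/def2-SVP in the gas phase raises the barrier, counted from the separated molecules, by 15.1 kcal/mol. Does the handling of the softest vibrations matter? With that treatment, going from electronic energy to free energy (low modes after Grimme, 1 atm) at B3LYP-D3(BJ)/def2-SVP in the gas phase raises the barrier, counted from the separated molecules, by 16.0 kcal/mol. And the standard state? The computed answer for the harmonic case is a barrier in free energy (harmonic, 1 M) above the separated molecules at ωB97M-V/def2-TZVP//B3LYP-D3(BJ)/def2-SVP in the gas phase that comes to 38.2 kcal/mol, and the other treatment of the soft vibrations yields a barrier in free energy (low modes after Grimme, 1 M) above the separated molecules at ωB97M-V/def2-TZVP//B3LYP-D3(BJ)/def2-SVP in the gas phase that comes to 39.0 kcal/mol.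

All of this was counted from two molecules apart. What if the count starts from the complex that they form? How far apart do the two zeros lie? At the level of the geometries, counted from the complex of the two partners the barrier in electronic energy at B3LYP-D3(BJ)/def2-SVP in the gas phase is 6.3 kcal/mol higher than counted from the separated molecules. Keep basis-set superposition in mind: with a double-zeta basis, partners that sit close use each other's basis functions, so the complex and the saddle point both come out a few kcal/mol too low relative to the separated molecules. For the same saddle point the calculation then has a barrier in electronic energy above the complex of the two partners at ωB97M-V/def2-TZVP//B3LYP-D3(BJ)/def2-SVP in the gas phase that comes to 28.1 kcal/mol.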